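A: How high is the barrier for this ring to move?

B: Start with the drawing: `[NH:6]1[CH2:3][CH2:5][N:7]([CH2:4][CH2:2]1)[C@H:8](CCO)C(=O)NCc1ccc(Cl)cc1`.

A: I see a saturated ring, C5-C3-N6-C2-C4-N7, closed by a bond from N7 back to C5.

B: What happens here is a piperazine ring passing out of its chair.

A: Where do our numbers come from?

B: The origin of both geometries and energies is OrbMol v2 (a neural network potential).

A: What sits on the ring?

B: Each ring carbon is a methylene group. N6 carries H6, and N7 carries C8. That carbon is a stereocentre, bearing a hydroxyethyl chain and an amide carbonyl, and the amide nitrogen holds a para-chlorobenzyl group.

A: How do H6 and C8 stand at the start?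

B: In the chair, H6 on N6 is axial and C8 on N7 is equatorial.

A: Where does the ring go from there?

B: From the chair the ring moves to a twist-boat.

A: Does N7 keep its pyramid along the way?

B: The angle sum at N7 is about 335° in the chair, 331° in the transition state and about 335° in the twist-boat.

A: How deep does the ring pucker?

B: The ring's puckering amplitude is 0.55 Å in the chair, 0.61 Å at the saddle and 0.80 Å in the twist-boat.

A: What did that model learn from?

B: The potential was fitted to ωB97M-V in def2-TZVPD.

A: And on what scale do we read the energies?

B: Gas-phase electronic energy is meant, counted from the first minimum. The ring crosses an 11.5 kcal/mol barrier. The path was traced from one starting conformer. The step ends 6.7 kcal/mol above its start. The twist-boat faces 4.8 kcal/mol for the reverse step.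

A: Does the path reach the other chair?

B: This is the first leg of a ring inversion; the way on to the other chair was not computed.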